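`c1ccc(C[C@H]2C[C@H:3]3[N:2]=[N:7][C@@H:1]2[CH:9]=[N:6]3)cc1`

Start with what is on the drawing. C1 carries N7 of the two-nitrogen bridge, and it is joined to C9 and to the ring carbon that bears the benzyl group. C3 carries N2 of the same bridge, and it is joined to N6 and to a ring methylene. C9 is double-bonded to N6, so the ring holds a carbon-nitrogen double bond next to both bridgeheads. The reaction as drawn is `c1ccc(C[C@H]2C[C@H:3]3[N:2]=[N:7][C@@H:1]2[CH:9]=[N:6]3)cc1>>c1ccc(C[C@H]2C[CH:3]=[N:6][CH:9]=[CH:1]2)cc1.[N:7]#[N:2]`. The step drawn here, read from left to right, is a retro-Diels-Alder loss of dinitrogen from the bridged adduct of an azine and an alkene or allene. C1-N7 and N2-C3 break, and N2 and N7 leave as dinitrogen. C1-C9 rises to a double bond, C3-N6 rises to a double bond, N2-N7 rises to a triple bond, and N6-C9 drops to a single bond.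

What should a chemist make of that from the structures alone? Dinitrogen and a conjugated ring should lie well below the bridged reactant, and the forecaster reasoned that the transition state should therefore come early. The forecaster reasoned that the new double bonds in the ring would make up for the carbon-nitrogen bonds being lost, and it guessed a barrier from that. Both bonds should break in one stage, with no intermediate on the way. The forecaster judged the two bonds unequal. It reasoned that the lone pair on N6 could push into C3 as electrons drain toward the leaving nitrogens. C9 and the benzyl-bearing carbon should give C1 less help. N2-C3 was expected to lengthen first, with C1-N7 lagging.

Now for the calculation. The level is B3LYP-D3(BJ)/def2-SVP in the gas phase, the energies are given in electronic energy and a barrier is counted from the minimum at the reactant end of the path, unless something else is named. Bond orders are Wiberg bond orders in the IAO basis and charges are IAO charges.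

Where on the path does the transition state lie? The transition state is reached at 28% of the stretch of the path in which the bonds change. The bonds to read there are C1-N7 and N2-C3: once 28% of the stretch of the path in which the bonds change lies behind, the electronic energy at B3LYP-D3(BJ)/def2-SVP in the gas phase has come to 8.5 kcal/mol above the minimum at the reactant end of the path; C1-N7 measures 1.86 Å (bond order 0.56), N2-C3 measures 1.82 Å (0.57). The climb to that point comes out as a barrier of 12.1 kcal/mol above the minimum at the reactant end of the path, in electronic energy at ωB97M-V/def2-TZVP//B3LYP-D3(BJ)/def2-SVP in the gas phase. On the path itself the climb is a barrier of 8.5 kcal/mol above the minimum at the reactant end of the path, in electronic energy at B3LYP-D3(BJ)/def2-SVP in the gas phase. For the height, the blind forecast of 23.0 kcal/mol for the barrier in electronic energy above the minimum at the reactant end of the path at B3LYP-D3(BJ)/def2-SVP in the gas phase turned out 14.5 kcal/mol too high. The blind forecast that the transition state would be early holds: judged by how far the bond changes have come, the transition state is early.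

Do the two bonds change together or one after the other? At the transition state, C1-N7 and N2-C3 are about equally far along. Further along, C1-N7 is half changed at 34% of the stretch of the path in which the bonds change, and N2-C3 is half changed at 35% of that stretch. The blind forecast that N2-C3 would change before C1-N7 along the path stays open: the calculation does not settle it. As for the shape of the path, the forecast that the path would run in one stage holds: along the path the bonds change in one stage.

Past the transition state, the bonds to read are again C1-N7 and N2-C3. Once 96% of the stretch of the path in which the bonds change lies behind, the electronic energy at B3LYP-D3(BJ)/def2-SVP in the gas phase has come to 19.3 kcal/mol below the minimum at the reactant end of the path; C1-N7 measures 2.52 Å (bond order 0.05), N2-C3 measures 2.49 Å (0.05). The point at 96% of that stretch is not the path's end: its energy stands 12.2 kcal/mol above the minimum at the product end of the path. The calculation gives a -31.5 kcal/mol reaction energy between the minima at the two ends of the path, in electronic energy at B3LYP-D3(BJ)/def2-SVP in the gas phase.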